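The question is what the step `C[S@:4](=[O:2])[CH2:1]/[CH:3]=[CH:7]/Cc1ccccc1>>C[S:4][O:2][C@H:7](Cc1ccccc1)[CH:3]=[CH2:1]` costs and what its transition state looks like.

The forecaster could see the two structures, the bonds that change, the level and the medium, but it could see no number of the calculation. The structures themselves can be read directly. On the left, S4 carries a methyl group and O2, and it is bonded to C1. C1 is a methylene carbon joined to C3, C3 is double-bonded to C7, and C7 carries a benzyl group. On the right, O2 is bonded to both S4 and C7, while C7 carries the benzyl group and a vinyl group, whose terminal carbon is C1. The bond C7-O2 forms and the bond C1-S4 breaks. Within the chain, C7-C3 drops to a single bond and C3-C1 rises to a double bond, while S4-O2 drops to a single bond. At the transition state the reacting atoms form a ring of five atoms. The step drawn here, read from left to right, is a [2,3]-sigmatropic rearrangement of an allylic sulfoxide or selenoxide (the Mislow-Evans type).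

The forecaster reasoned that the sulfur-oxygen double bond would give way to a weaker single bond. It reasoned that the internal alkene of the reactant would be stabilised by its alkyl substitution and that the product would carry a terminal vinyl group. The forecaster concluded that the product should lie uphill of the reactant. It expected that uphill balance to raise the barrier somewhat. The forecaster pictured the breaking C1-S4 bond as substantially stretched at the transition state and the forming C7-O2 bond as fairly well developed. The forecaster concluded that the transition state should be late because the product was expected to be the less stable side.

Now the calculation. The path has a single stage, and the saddle point on it carries a single imaginary frequency of 229i cm-1. Unless something else is named, an energy here is an electronic energy with zero-point energy at ωB97M-V/def2-TZVP on geometries from B3LYP-D3(BJ)/def2-SVP in the gas phase, and a barrier is counted from the minimum at the reactant end of the path. Overall, the step has a reaction energy of -0.3 kcal/mol in electronic energy with zero-point energy between the minima at the two ends of the path at ωB97M-V/def2-TZVP//B3LYP-D3(BJ)/def2-SVP in the gas phase.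

What does a surrounding continuum do to the climb? Going from the gas phase to the SMD (solvation model based on density) continuum model of toluene at B3LYP-D3(BJ)/def2-SVP, in electronic energy, raises the barrier, counted from the reactant at its lowest located minimum, by 1.6 kcal/mol. Going from the gas phase to the SMD (solvation model based on density) continuum model of acetonitrile at B3LYP-D3(BJ)/def2-SVP, in electronic energy, raises the barrier, counted from the reactant at its lowest located minimum, by 3.1 kcal/mol.

How high is the climb on the isolated molecule, level by level? With the saddle point and the minima on both sides kept as optimised at B3LYP-D3(BJ)/def2-SVP, the barrier in electronic energy with zero-point energy above the minimum at the reactant end of the path in the gas phase comes to 9.2 kcal/mol at B3LYP-D3(BJ)/def2-SVP, 15.4 kcal/mol at B3LYP-D3(BJ)/def2-TZVP, 15.5 kcal/mol at M06-2X/6-311+G(d,p), 16.6 kcal/mol at ωB97X-D/6-311+G(d,p) and 21.2 kcal/mol at ωB97M-V/def2-TZVP. The blind forecast of 24.0 kcal/mol for the barrier in electronic energy with zero-point energy above the minimum at the reactant end of the path at ωB97M-V/def2-TZVP//B3LYP-D3(BJ)/def2-SVP in the gas phase lies 2.8 kcal/mol over the calculated value.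

The geometry of the saddle point is the next matter, beginning with the breaking bond. The optimised reactant has a C1-S4 distance of 1.91 Å at the reactant end of the path, and the saddle point has a C1-S4 distance of 2.49 Å at the transition state. The forecast of 2.30 Å for C1-S4 is 0.19 Å shorter than the calculated value.

The forming bond comes next, read from the product side. The optimised product has a C7-O2 distance of 1.44 Å at the product end of the path, and the saddle point has a C7-O2 distance of 2.08 Å at the transition state. The forecast of 2.02 Å for C7-O2 is 0.06 Å shorter than the calculated value and counts as a hit.

Distances describe the ring only in part, and the electrons can be followed as well. Bond orders are Wiberg bond orders in the IAO basis and charges are IAO charges, at B3LYP-D3(BJ)/def2-SVP. At the saddle point the calculation has C7-O2 with a bond order of 0.34 at the transition state and C1-S4 with a bond order of 0.34. Within the ring, the same structure has C3-C1 with a bond order of 1.49, C7-C3 with a bond order of 1.43 and S4-O2 with a bond order of 1.15.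

Where does the charge sit along the way? On sulfur, the computed values are S4 with a charge of 1.01 e at the reactant end of the path and S4 with a charge of 0.65 e at the transition state. On its oxygen, they are O2 with a charge of -0.86 e at the reactant end of the path and O2 with a charge of -0.71 e at the transition state. The two carbon ends of the allyl chain carry C1 with a charge of -0.37 e at the reactant end of the path and C1 with a charge of -0.27 e at the transition state for the one, and C7 with a charge of -0.10 e at the reactant end of the path and C7 with a charge of -0.01 e at the transition state for the other.

How is the stretching shared in the imaginary mode? C7-O2 makes up 62% of the stretching of the two forming and breaking bonds in the imaginary mode, and C1-S4 makes up 38% of the stretching of the two forming and breaking bonds in the imaginary mode.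

How far have the two bonds come at the saddle point? C7-O2 stands at 35% of its change in bond order at the transition state, and C1-S4 stands at 56% of its change in bond order. At the transition state, C7-O2 is less advanced than C1-S4. The two forming and breaking bonds have made 46% of their change in bond order on average at the transition state, and the structure has a synchronicity of 0.77 at the transition state. The blind forecast that the transition state would be late does not hold: the saddle point is central. In solution an allylic sulfoxide is as a rule more stable than its sulfenate, so that rearrangement usually runs slightly uphill.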